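`CC(C)C[S@@:1]([S:5][CH3:6])=[O:8]>>[CH2:6]=[S:5].CC(C)C[S:1][OH:8]`

`Brc1ccc([S@:1]([S:5][CH3:6])=[O:8])cc1>>[CH2:6]=[S:5].Brc1ccc([S:1][OH:8])cc1`

Read from left to right, both reactions drawn here are of one class: each is a syn elimination of a thiosulfinate over five centres, giving a thiocarbonyl compound and a sulfenic acid.

Handedness aside, the single change between the two structures is the group on S1. The isobutyl member has an isobutyl group there, joined through its methylene carbon. The 4-bromophenyl member has a benzene ring there, joined through a ring carbon, with bromine para to S1. Everything else is drawn alike, except that S1, the only stereocentre, has opposite configurations in the two reactants, which does not affect the barriers. Each molecule is a thiosulfinate: S1 carries the varied group, a doubly bonded O8 and S5, and S5 carries a methyl group whose carbon is C6. H6 is one of the three hydrogens on C6.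

For both members, H6-O8 forms, H6-C6 breaks and S5-S1 breaks: one bond forms and two break. C6-S5 rises to a double bond. The sulfur-oxygen bond at S1 is drawn double in the reactant and single in the product. The varied group sits directly on S1, an atom that loses a bond, and S5 and O8 are the next atoms along from it. The products of each reaction are thioformaldehyde, built from C6 and S5, and a sulfenic acid in which O8 carries the former H6 and S1 keeps the varied group.

The energies at both levels rest on the geometries optimised at B3LYP-D3(BJ)/def2-SVP; gaps of 1.0 kcal/mol or less are left uncalled; the kind of energy and the medium stay the same throughout: electronic energy, in the gas phase; the two barriers have the same kind of zero: the reactant at its lowest located minimum.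

At B3LYP/def2-SVP one finds a barrier of 18.8 kcal/mol for the isobutyl member and of 17.3 kcal/mol for the 4-bromophenyl member; between the two lies a gap of 1.5 kcal/mol, the 4-bromophenyl member being the lower.

The isobutyl member comes to a barrier of 18.2 kcal/mol at B3LYP-D3(BJ)/def2-SVP, the 4-bromophenyl member to one of 18.3 kcal/mol; the gap, 0.1 kcal/mol, is too close to call.

Set against B3LYP/def2-SVP, B3LYP-D3(BJ)/def2-SVP moves the isobutyl member's barrier by -0.6 kcal/mol and the 4-bromophenyl member's by +1.0 kcal/mol; taken as the 4-bromophenyl member's barrier less the isobutyl member's, the gap is -1.5 kcal/mol at B3LYP/def2-SVP and +0.1 kcal/mol at B3LYP-D3(BJ)/def2-SVP, a move of 1.6 kcal/mol.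

For the 64 pairs counted in this class, which 51 reactions make up, a single barrier moves by a median of 0.9 kcal/mol, the gap of a pair by a median of 0.6 kcal/mol, signs left aside; eight of ten gaps stay within 1.0 kcal/mol; where the gap is called at B3LYP/def2-SVP, in 27 pairs, the order holds at B3LYP-D3(BJ)/def2-SVP in 23, turns in none and is too close to call in 4; this pair is one of those counted.

For a further pair of this class, the gap at B3LYP/def2-SVP stands for the gap at B3LYP-D3(BJ)/def2-SVP, give or take 1.0 kcal/mol in eight cases of ten; the barriers themselves move somewhat further: 0.9 kcal/mol in the median against 0.6 kcal/mol, less than twice as far; these numbers are on the change of level alone, not on how true either level is.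

This pair's gap moves by 1.6 kcal/mol, beyond the allowance of 1.0 kcal/mol; the pair's order, called at B3LYP/def2-SVP, comes too close to call at B3LYP-D3(BJ)/def2-SVP.

How often such an estimate holds was counted on some computed cases of the class; for further cases it may hold less often.

The def2-SVP basis is too small for the bonds of oxidised sulfur. The barriers are better taken from ωB97M-V/def2-TZVP, which on the same geometries gives 29.6 kcal/mol for the isobutyl member and 29.9 kcal/mol for the 4-bromophenyl member.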